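Here are two compounds built from the same parts, and I want to talk about their shape. Each has a naphthalene, two fused six-membered rings, tied by a single carbon-carbon bond to a nitrogen-containing ring system. Each also carries the same tail on the ring nitrogen: a methylene leads to an imidazole, and a second methylene leads from the imidazole nitrogen to a benzene ring with a cyano group at its far end. In `N#Cc1ccc(Cn2cncc2Cn2c[c:3]([C:5]#N)[c:4](-[c:6]3[c:2]4[cH:7]cccc4cc[cH:8]3)[cH:10]2)cc1`, molecule A, the naphthalene sits on a pyrrole, a five-membered ring. In `N#Cc1ccc(Cn2cncc2Cn2ccc3c2c[c:13](C#N)[c:14](-[c:12]2[c:11]4[cH:15]cccc4cc[cH:17]2)[cH:16]3)cc1`, molecule B, the pyrrole is fused to a benzene ring, giving an indole, and the naphthalene sits on the benzene part.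

Each shows the passage of two joined aromatic rings through a common plane. The naphthalene end of the moving bond is the same in both, attached through the carbon next to a ring fusion. What differs is the ring at the other end: five atoms in molecule A, six in molecule B. The origin of both energies and geometries is OrbMol v2, a neural network potential.

Take molecule A first. Of the four atoms beside the axis of molecule A, C3 bears a cyano group, C10 bears a hydrogen, C2 belongs to a fused ring and C8 bears a hydrogen. Picture the naphthalene swinging about C4-C6 until the two ring systems lie in one plane. At the saddle point C3 of molecule A faces C8 and C10 faces C2, and the angle between the two ring planes of molecule A reads 5° at the saddle point, against about 40° in the form it leaves and about 40° in the form it reaches. Keep the labels in view: C5 is the cyano carbon on C3, H8 sits on C8, H10 on C10, and H7 on the ring carbon bonded to C2. On the edge where C3 of molecule A faces C8, the closest contact at the saddle point is C5···H8 at 2.19 Å, and where C10 of molecule A passes C2, H10···H7 closes to 1.74 Å in the transition state. In the form it leaves C4-C6 of molecule A is 1.48 Å, at the transition state 1.49 Å, in the form it reaches 1.48 Å. The angle C4-C6-C2 of molecule A is 122° in the form it leaves, 124° in the transition structure and 122° in the form it reaches. The potential aims to copy ωB97M-V with def2-TZVPD.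

Now molecule B, where the same reading applies with new labels. Of the four atoms beside the axis of molecule B, C13 bears a cyano group, C16 bears a hydrogen, C11 belongs to a fused ring and C17 bears a hydrogen. Going through the plane brings C11 of molecule B past C16 and C17 past C13. At the saddle point the twist about C12-C14 of molecule B comes to 9°; it is about 55° in the form it leaves and about 60° in the form it reaches. Here H15 sits on the ring carbon bonded to C11, and H16 on C16. On the edge where C11 of molecule B faces C16, the closest contact at the transition state is H15···H16 at 1.69 Å.

Barriers start from the first minimum, as gas-phase electronic energy. Passing through the plane costs a barrier of 4.5 kcal/mol for molecule A, against a barrier of 18.9 kcal/mol for molecule B. One starting conformer of each molecule was followed. End minus start of molecule A is 0.0 kcal/mol, too little to call one the lower, and the step of molecule B ends 1.2 kcal/mol above its start. One saddle point was computed in each molecule, and more may exist. Now put the two barriers side by side. The barrier of molecule B is 14.4 kcal/mol higher than that of molecule A. Look again at both drawings: the tail reaches the pyrrole nitrogen in molecule A and the indole nitrogen in molecule B, and only in molecule B does that nitrogen sit in a ring fused to the one bearing the naphthalene. These molecules differ in more than the groups beside the axis.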